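Five atoms form the ring where the bonds change, and I see them in the step as drawn: `Clc1ccccc1/[CH:3]=[S+:1]/[O-:6].FC(F)(F)[C:9]#[CH:4]>>FC(F)(F)[C:9]1=[CH:4][C@H:3](c2ccccc2Cl)[S:1][O:6]1`. I go round that ring by label: C3, S1, O6, C9, C4. Three of these atoms come from `[O-]/[S+]=C/c1ccccc1Cl`. The other two come from `C#CC(F)(F)F`.

I read the partners next. The chlorophenyl group stands on C3, and C3 is doubly bonded to S1. S1 carries a formal plus charge and O6 a formal minus charge. In the alkyne, C9 bears the trifluoromethyl group and C4 bears a hydrogen.

Two bonds form: C3-C4 and O6-C9. C3-S1 drops to a single bond. C4-C9 is drawn triple on the left and double on the right.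

The step drawn here, read from left to right, is a 1,3-dipolar cycloaddition of a sulfine (a thiocarbonyl oxide) to an alkyne.

Now my questions. How high is the barrier? How does that number respond when I change the level on the same geometries? And what does a continuum do to it?

I need an energy now. Barriers are counted from the separated molecules; unless something else is named they are given in electronic energy, in the gas phase, at ωB97M-V/def2-TZVP//B3LYP-D3(BJ)/def2-SVP. I set the levels side by side: the barrier in electronic energy above the separated molecules in the gas phase, always with the saddle point and the minima on both sides as optimised at B3LYP-D3(BJ)/def2-SVP, comes to 7.9 kcal/mol at B3LYP-D3(BJ)/def2-SVP, 7.5 kcal/mol at B3LYP-D3(BJ)/6-31G(d), 15.3 kcal/mol at B3LYP-D3(BJ)/def2-TZVP, 13.9 kcal/mol at ωB97X-D/6-311+G(d,p) and 16.4 kcal/mol at ωB97M-V/def2-TZVP.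

Next I measure each swap against the level of the geometry itself. I keep the functional and change the basis set, and in electronic energy in the gas phase, the change from B3LYP-D3(BJ)/def2-SVP to B3LYP-D3(BJ)/6-31G(d)//B3LYP-D3(BJ)/def2-SVP moves the barrier, counted from the separated molecules, by 0.4 kcal/mol, which counts as about the same. I keep it again and take the other basis set, and in electronic energy in the gas phase, the change from B3LYP-D3(BJ)/def2-SVP to B3LYP-D3(BJ)/def2-TZVP//B3LYP-D3(BJ)/def2-SVP raises the barrier, counted from the separated molecules, by 7.4 kcal/mol. Then I change functional and basis set together, and in electronic energy in the gas phase, the change from B3LYP-D3(BJ)/def2-SVP to ωB97X-D/6-311+G(d,p)//B3LYP-D3(BJ)/def2-SVP raises the barrier, counted from the separated molecules, by 6.0 kcal/mol.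

The medium comes last. I have four continuum models, and I take them one at a time. Going from the gas phase to a conductor-like polarizable continuum model of acetonitrile at B3LYP-D3(BJ)/def2-SVP, in electronic energy, raises the barrier, counted from the separated molecules, by 2.0 kcal/mol. With the second model of that solvent, going from the gas phase to the SMD (solvation model based on density) continuum model of acetonitrile at B3LYP-D3(BJ)/def2-SVP, in electronic energy, raises the barrier, counted from the separated molecules, by 1.1 kcal/mol. I turn to the other solvent, where going from the gas phase to a conductor-like polarizable continuum model of toluene at B3LYP-D3(BJ)/def2-SVP, in electronic energy, raises the barrier, counted from the separated molecules, by 1.1 kcal/mol. With its second model, going from the gas phase to the SMD (solvation model based on density) continuum model of toluene at B3LYP-D3(BJ)/def2-SVP, in electronic energy, moves the barrier, counted from the separated molecules, by 0.7 kcal/mol, which counts as about the same.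

Where does the step lead? It ends in the five-membered ring `FC(F)(F)[C:9]1=[CH:4][C@H:3](c2ccccc2Cl)[S:1][O:6]1`, with S1 and O6 both neutral.

The calculation gives a -60.7 kcal/mol reaction energy in electronic energy between the minima at the two ends of the path at B3LYP-D3(BJ)/def2-SVP in the gas phase.

It also gives a -53.7 kcal/mol reaction energy in electronic energy between the minima at the two ends of the path at ωB97M-V/def2-TZVP//B3LYP-D3(BJ)/def2-SVP in the gas phase.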